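The question: which bonds are new and which are gone on the product side of `C[C:9](C)=[O+:5][O-:3].CC(C)(C)[SH:7]>>CC(C)(C)[S:7][C:9](C)(C)[O:5][OH:3]`? C9 carries two methyl groups and stands doubly bonded to O5, which holds the formal positive charge; O3, bonded to O5 alone, holds the formal negative charge. S7 carries a tert-butyl group and H7.

The step drawn here, read from left to right, is an addition of the S-H bond of a single thiol molecule across a carbonyl oxide, computed in the gas phase.

The left side has two molecules. `C[C:9](C)=[O+:5][O-:3]` is the carbonyl oxide, a chain of C9, O5 and O3, and `CC(C)(C)[SH:7]` is the thiol, with S7 as its sulfur. The right side has one molecule, `CC(C)(C)[S:7][C:9](C)(C)[O:5][OH:3]`, and it carries no formal charges. In it C9 has four single bonds: to the two methyl carbons, to S7 and to O5. The new bond C9-S7 joins the sulfur of the thiol to the central carbon of the carbonyl oxide, and C9-O5 drops to a single bond. O3-H7 is also a new bond, and it makes the oxygen chain on C9 a hydroperoxy group. S7-H7 breaks: H7 passes from S7 to O3. S7 now has two carbon neighbours, C9 and the tert-butyl carbon.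

Both levels are run on one set of geometries, from B3LYP-D3(BJ)/def2-SVP; electronic energies in the gas phase are used throughout; reaction energies are differences between the separate, relaxed molecules of the two sides. This step's reaction energy reads -38.5 kcal/mol at B3LYP-D3(BJ)/def2-SVP and -33.0 kcal/mol at B3LYP-D3(BJ)/def2-TZVP; that is a shift of +5.5 kcal/mol. Within the class, over 92 counted steps, the shift has its median at +6.0 kcal/mol; +5.2 kcal/mol to +7.4 kcal/mol holds eight of ten; this step, one of those counted, lies inside that span. Given a further step of the class, the reaction energy at B3LYP-D3(BJ)/def2-TZVP is estimated as the one at B3LYP-D3(BJ)/def2-SVP plus 6.0 kcal/mol, with a margin of 1.4 kcal/mol (how far that span reaches from its median); it is the shift's spread that the margin measures: how near either level comes to the true value is another matter. Worked on this step, -38.5 kcal/mol plus 6.0 kcal/mol makes -32.5 kcal/mol; the calculation at B3LYP-D3(BJ)/def2-TZVP has -33.0 kcal/mol, 0.5 kcal/mol away, inside the margin; if the 6.0 kcal/mol is left out, the gap comes to 5.5 kcal/mol.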